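At the reactant end of the path, before any bond has started to change, the two partners still have every bond that their drawn structures give them. The step under discussion is `[CH:6]#[CH:5].c1ccc2c(c1)O[BH:7]O2>>c1ccc2c(c1)O[B:7]([CH:6]=[CH2:5])O2`. As drawn, from left to right, this step is a hydroboration of an alkyne by a free monomeric borane, boron and hydrogen adding to one side over four centres.

The alkyne `[CH:6]#[CH:5]` is ethyne: two carbons, C5 and C6, joined by a triple bond, each carrying one hydrogen and no other group. The two carbons bear identical groups, so only the labels tell them apart. The borane `[BH:7]1Oc2ccccc2O1` is catecholborane. Its heterocycle is a five-membered ring of one boron, two oxygens and two carbons, and those two carbons are shared with a benzene ring. The boron of that ring is B7, and it has three neighbours: the two ring oxygens and the hydrogen H7. No carbon is bonded to B7 at this end of the path. No formal charge is drawn on any atom of either molecule.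

Two bonds form and one breaks. C6-B7 forms, joining one alkyne carbon to boron. C5-H7 forms, giving the other alkyne carbon a new hydrogen. B7-H7 breaks, and H7 passes from boron to carbon. C6-C5, triple in the alkyne, drops to a double bond in the product `C=CB1Oc2ccccc2O1`.

In that product B7 again has three neighbours: the same two oxygens, and C6 in the place of H7. C6 carries boron, its original hydrogen and the double bond to C5. C5 is a methylene end, carrying its original hydrogen and the former H7. As drawn, both boron-oxygen bonds and the benzene ring pass through the step unchanged.

The atoms at which drawn bonds change are therefore C5, C6, B7 and H7. Beside them, the two oxygens sit directly on B7, and each of those oxygens is bonded in turn to a carbon of the benzene ring. On the alkyne side, the one hydrogen on each carbon is all that C5 and C6 bear beyond each other.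

Energies are electronic, at B3LYP-D3(BJ)/def2-SVP in the gas phase, counted from the complex of the two partners; how far a bond has come means the share made of its change in Wiberg bond order between the path's two ends. This step's barrier is 34.5 kcal/mol and its reaction energy -51.3 kcal/mol. The saddle point in numbers: C6-B7 1.75 Å (bond order 0.56), C5-H7 1.68 Å (bond order 0.18) and B7-H7 1.27 Å (bond order 0.66). The 92 steps of its class, computed alike, have a median of 28% for how far the three forming and breaking bonds have come at the saddle point, and eight of ten lie between 21% and 34%; here it is 35% on the mean: this step lies at the upper edge of that span, within a point of its end. Of these steps the half with a reaction energy of -48.9 kcal/mol or under has its saddle points at a median of 26%, the other half at 29%: 3 points apart, the more downhill half the less far along, but step by step the tie is weak (a correlation of +0.27 between reaction energy and progress; under +0.50): in this class the two halves do not part clearly; this step is of the more downhill half. Three classes, computed alike and ordered by their median reaction energies, each with that median and, behind it, the median of how far the bonds have come at its saddle points: this step's class, 92 steps: -48.9 kcal/mol, 28%; a transfer of two hydrogens from an amine borane to a carbonyl group, 235 steps: -17.5 kcal/mol, 38%; a 1,3-borotropic shift of an allylboron compound, 155 steps: +4.5 kcal/mol, 54%. Within 7 points of the median of this step's class: there lie eight of ten or more of its steps, and so much a next step of the class has to allow for.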